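Which way round does the azide `CC(C)[N:4]=[N+:3]=[N-:1]` add across the alkene `C[C:9](C)=[CH:5]CC#N`, and how high is the barrier of each orientation?

The azide carries an isopropyl group on N4, the nitrogen at one end of its chain, while N3 stands in the middle and N1 is the bare terminus. In the alkene, C9 bears two methyl groups, and C5 bears one hydrogen and a cyanomethyl arm, with the cyano group one carbon away from C5. Two orientations are open, and each joins both ends of the azide to the two alkene carbons. The path named methyl-bearing carbon at substituted nitrogen is drawn as `CC(C)[N:4]=[N+:3]=[N-:1].C[C:9](C)=[CH:5]CC#N>>CC(C)[N:4]1[N:3]=[N:1][C@@H:5](CC#N)[C:9]1(C)C`. There N4-C9 and N1-C5 form. The path named methyl-bearing carbon at terminal nitrogen is drawn as `CC(C)[N:4]=[N+:3]=[N-:1].C[C:9](C)=[CH:5]CC#N>>CC(C)[N:4]1[N:3]=[N:1][C:9](C)(C)[C@H:5]1CC#N`. There N4-C5 and N1-C9 form. On each path the drawn product is a five-membered ring of three nitrogens and two carbons, and N4-N3 and C5-C9 each drop to a single bond.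

From the structures one would expect the two methyl groups to make C9 the carbon best able to bear developing positive character. The forecaster mistook N1 for the electron-rich end, which in an azide is the substituted nitrogen, here N4, and so reasoned that N4 would accept electron density from the alkene. From that premise it reasoned that C5 should start the bond to N4 and that C9 should close onto N1. The forecaster argued that the other orientation would force C9 against N4 and its branched isopropyl group. On its mistaken view of the azide's polarity, it thought that the electronic match would be inverted on that path as well. The forecaster expected that the methyl-bearing carbon at terminal nitrogen path would have the lower barrier, and it guessed a definite size for the gap.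

Here the level is ωB97M-V/def2-TZVP//B3LYP-D3(BJ)/def2-SVP in the gas phase, energies are told in electronic energy and a barrier is measured from the separated molecules, save where something else is named. As to the order of the two barriers, the blind forecast that the methyl-bearing carbon at terminal nitrogen path would have the lower barrier does not hold: the barrier in electronic energy above the separated molecules at ωB97M-V/def2-TZVP//B3LYP-D3(BJ)/def2-SVP in the gas phase on the methyl-bearing carbon at substituted nitrogen path, 19.0 kcal/mol, is lower than that on the methyl-bearing carbon at terminal nitrogen path, 21.8 kcal/mol. The blind forecast of 3.0 kcal/mol for the gap by which the methyl-bearing carbon at terminal nitrogen path would lie below the other, both barriers taken in electronic energy above the separated molecules at ωB97M-V/def2-TZVP//B3LYP-D3(BJ)/def2-SVP in the gas phase, came out 5.8 kcal/mol too large.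

In the calculation, the methyl-bearing carbon at substituted nitrogen path is favoured over the methyl-bearing carbon at terminal nitrogen path, of the paths computed. The barrier in electronic energy above the separated molecules at ωB97M-V/def2-TZVP//B3LYP-D3(BJ)/def2-SVP in the gas phase of the methyl-bearing carbon at substituted nitrogen path lies 2.8 kcal/mol below that of the methyl-bearing carbon at terminal nitrogen path.

Now the transition states. At the transition state of each path the reacting atoms form a ring of five atoms. The bond orders are of Wiberg's kind, in the IAO basis and the charges are IAO charges, at B3LYP-D3(BJ)/def2-SVP. The transition state is early in both paths. The two paths are about the same in the mean share of their change in bond order that the two forming bonds have made, the charge on N4, the charge on N1 and the synchronicity, all at the transition state.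

The two alkene carbons are the next place to look. On the methyl-bearing carbon at substituted nitrogen path, where C9 meets N4 and C5 meets N1, the transition state shows a charge of 0.08 e on C9 at the transition state of the methyl-bearing carbon at substituted nitrogen path and a charge of -0.16 e on C5. On the methyl-bearing carbon at terminal nitrogen path, where C5 meets N4 and C9 meets N1, the transition state shows a charge of -0.10 e on C5 at the transition state of the methyl-bearing carbon at terminal nitrogen path and a charge of 0.03 e on C9.

The products remain. The ring `CC(C)N1N=N[C@@H](CC#N)C1(C)C` has the dimethyl carbon bonded to the isopropyl-bearing nitrogen, and the ring `CC(C)N1N=NC(C)(C)[C@H]1CC#N` has that carbon bonded to the former azide terminus. The reaction energy in electronic energy between the separate, relaxed molecules of the two sides at ωB97M-V/def2-TZVP//B3LYP-D3(BJ)/def2-SVP in the gas phase on the methyl-bearing carbon at terminal nitrogen path, -32.1 kcal/mol, and that on the methyl-bearing carbon at substituted nitrogen path, -32.2 kcal/mol, are about the same.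

With the method that supplied the geometries, the barrier in electronic energy above the separated molecules at B3LYP-D3(BJ)/def2-SVP in the gas phase on the methyl-bearing carbon at terminal nitrogen path, 14.4 kcal/mol, is higher than that on the methyl-bearing carbon at substituted nitrogen path, 11.9 kcal/mol.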